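Student: how far does the barrier of this rearrangement change from one level of theory to another?

Tutor: Let us begin with the reaction as drawn: `O=[C:8](O)[CH2:7][CH:5]=[N+:3]=[N-:4]>>O=[C:8](O)/[N:4]=[N:3]\[CH:5]=[CH2:7]`. C8 carries a carbonyl oxygen and a hydroxyl group, which makes it the carbon of a carboxylic acid group. C7 is a methylene carbon, joined to C8 on one side and to C5 on the other. C5 bears the diazo group, with N3 bonded to C5 and N4 at the open end of the chain.

Now compare the two sides. C8-N4 forms and C8-C7 breaks, so the carboxylic acid group passes from C7 to N4. C5-C7 rises to a double bond, and C5-N3 drops to a single bond. The product therefore has a vinyl group on N3 and the carboxylic acid group on N4. At the saddle point, the reacting atoms C8, C7, C5, N3 and N4 form a ring of five atoms.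

The saddle point and the minima on both sides were optimised at B3LYP-D3(BJ)/def2-SVP in the gas phase. Two further levels, B3LYP/def2-SVP and M06-2X/def2-TZVP, were then applied as single points on those geometries.

That leaves three open questions. What does each of the two further levels do to the barrier? How high is the barrier at each level? And what becomes of the reaction energy?

One convention comes ahead of the numbers: unless something else is named, an energy here is an electronic energy at B3LYP-D3(BJ)/def2-SVP in the gas phase, and a barrier is counted from the minimum at the reactant end of the path.

Take the shifts in turn, beginning with the level that keeps the basis set. In the calculation, in electronic energy in the gas phase, the change from B3LYP-D3(BJ)/def2-SVP to B3LYP/def2-SVP//B3LYP-D3(BJ)/def2-SVP raises the barrier, counted from the minimum at the reactant end of the path, by 1.5 kcal/mol. The other single point changes the method and the basis set at once. For this one, the computed result is that in electronic energy in the gas phase, the change from B3LYP-D3(BJ)/def2-SVP to M06-2X/def2-TZVP//B3LYP-D3(BJ)/def2-SVP raises the barrier, counted from the minimum at the reactant end of the path, by 3.6 kcal/mol.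

What, then, are the barriers themselves? As computed, the barrier in electronic energy above the minimum at the reactant end of the path in the gas phase, always with the saddle point and the minima on both sides as optimised at B3LYP-D3(BJ)/def2-SVP, comes to 58.6 kcal/mol at B3LYP-D3(BJ)/def2-SVP, 60.1 kcal/mol at B3LYP/def2-SVP and 62.2 kcal/mol at M06-2X/def2-TZVP.

Now the two ends of the path. The calculation finds a 20.5 kcal/mol reaction energy in electronic energy between the minima at the two ends of the path at B3LYP-D3(BJ)/def2-SVP in the gas phase. Beside it stands a 21.0 kcal/mol reaction energy in electronic energy between the minima at the two ends of the path at B3LYP/def2-SVP//B3LYP-D3(BJ)/def2-SVP in the gas phase. The third figure is a 20.2 kcal/mol reaction energy in electronic energy between the minima at the two ends of the path at M06-2X/def2-TZVP//B3LYP-D3(BJ)/def2-SVP in the gas phase.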